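In `Clc1ccc([C:2]2=[CH:8][CH:3]=[CH:1][C@H:5]2[SiH3:7])cc1>>Clc1ccc([C:2]2=[CH:5][C@H:1]([SiH3:7])[CH:3]=[CH:8]2)cc1`, one bond has to be made, Si7-C1, and one has to be broken, Si7-C5. As drawn, from left to right, this step is a [1,5]-sigmatropic shift of a silyl group around a cyclopentadiene ring.

The reactant is a five-membered carbon ring carrying two substituents. Going round the ring one meets C2, C8, C3, C1 and C5. C2 bears a para-chlorophenyl group, and C5 bears a silyl group, whose silicon is Si7, with its three hydrogens. As drawn, C8-C2 and C1-C3 are the two double bonds of the ring, C3-C8 is the single bond between them, and C5-C2 is a single bond. C5 is the one saturated ring carbon. Four different groups stand on it: the silyl group, one hydrogen, C1 and C2. The drawn structure gives it a defined configuration. C1, the carbon that receives the silyl group, bears one hydrogen in the reactant and stands directly beside C5 in the ring, so the silyl group passes to a neighbouring ring atom and the five-membered ring stays intact.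

In the same step, C1-C3 drops to a single bond and C8-C2 drops to a single bond, while C5-C2 rises to a double bond and C3-C8 rises to a double bond. The product is again a cyclopentadiene, now with C1 as its saturated carbon and stereocentre, bearing the silyl group and one hydrogen. The para-chlorophenyl group remains on C2, which in the reactant is bonded directly to the carbon bearing silicon and in the product lies across C5 from it.

Geometries from B3LYP-D3(BJ)/def2-SVP; on them electronic energies in the gas phase, barriers from the reactant at its lowest located minimum. This step's barrier reads 14.7 kcal/mol at B3LYP-D3(BJ)/def2-SVP and 14.3 kcal/mol at B3LYP-D3(BJ)/def2-TZVP, a move by -0.4 kcal/mol. For that change the class's median is -0.1 kcal/mol over 212 steps computed alike; eight of ten lie between -0.5 kcal/mol and +0.3 kcal/mol; this step lies inside that span. The class's median move, -0.1 kcal/mol, is small: what counts on a next step of this class computed alike is the allowance: the barrier at B3LYP-D3(BJ)/def2-SVP with the median added came within 0.4 kcal/mol of the barrier at B3LYP-D3(BJ)/def2-TZVP in eight of ten or more of these steps. Held against this step: the sum, 14.6 kcal/mol, lies 0.3 kcal/mol from the barrier at B3LYP-D3(BJ)/def2-TZVP, 14.3 kcal/mol: inside the allowance.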